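Three bonds are on my list in `CC[C@H:4](C=O)[CH2:2][O:3][C:9](SC)=[S:8]>>CC[C:4](C=O)=[CH2:2].CS[C:9](=[O:3])[SH:8]`: H4-S8 has to form, H4-C4 has to break, and C2-O3 has to break. As drawn, from left to right, this step is a Chugaev elimination.

I read the left side atom by atom. C4 carries H4, an ethyl group, an aldehyde group and the methylene carbon C2. C2 is bonded to O3. O3 is bonded to C9, and C9 carries the doubly bonded sulfur S8 and a methylthio group. So H4 has to travel from C4 to S8.

Now the rest of the bookkeeping. C4-C2 rises to a double bond. O3-C9 rises to a double bond. C9-S8 drops to a single bond. The right side holds two molecules: `[CH2:2]=[C:4](C=O)CC` and `CSC(=O)S`. At the saddle point the reacting atoms form a ring of six atoms. Its shape is s-cis: the non-reacting carbonyl group on C4 has its oxygen on the same side of its bond to C4 as the forming double bond C4-C2.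

Next I fix where the geometries come from. The saddle point and the minima on both sides were optimised at B3LYP-D3(BJ)/def2-SVP. Every other level is a single point on those geometries. Two questions stay open. What does going to each other level do to the barrier? And how high is the barrier at each level?

My convention from here: the level is B3LYP-D3(BJ)/def2-SVP in the gas phase, the energies are given in electronic energy and a barrier is counted from the reactant at its lowest located minimum, unless something else is named.

I go through the other levels one name at a time. One name comes with the basis set of the geometry's own level. From B3LYP-D3(BJ)/def2-SVP to B3LYP/def2-SVP//B3LYP-D3(BJ)/def2-SVP the barrier, counted from the reactant at its lowest located minimum, moves by 0.3 kcal/mol: the two values count as about the same; both barriers are in electronic energy in the gas phase. Another name comes with two basis sets, and I take them one after the other. From B3LYP-D3(BJ)/def2-SVP to M06-2X/6-311+G(d,p)//B3LYP-D3(BJ)/def2-SVP the barrier, counted from the reactant at its lowest located minimum, rises by 7.2 kcal/mol; both barriers are in electronic energy in the gas phase. From B3LYP-D3(BJ)/def2-SVP to M06-2X/6-31G(d)//B3LYP-D3(BJ)/def2-SVP the barrier, counted from the reactant at its lowest located minimum, rises by 10.0 kcal/mol; both barriers are in electronic energy in the gas phase. The last name has a basis set of its own. From B3LYP-D3(BJ)/def2-SVP to ωB97X-D/def2-TZVP//B3LYP-D3(BJ)/def2-SVP the barrier, counted from the reactant at its lowest located minimum, rises by 4.7 kcal/mol; both barriers are in electronic energy in the gas phase.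

Now the heights, in the same order of levels, with the geometry's own level at the head. In the calculation, on the geometries optimised at B3LYP-D3(BJ)/def2-SVP, the saddle point's and those of the minima on both sides, the barrier in electronic energy above the reactant at its lowest located minimum in the gas phase comes to 34.3 kcal/mol at B3LYP-D3(BJ)/def2-SVP, 34.6 kcal/mol at B3LYP/def2-SVP, 41.5 kcal/mol at M06-2X/6-311+G(d,p), 44.3 kcal/mol at M06-2X/6-31G(d) and 39.0 kcal/mol at ωB97X-D/def2-TZVP.

One more question: which reaction energy goes with each level, in that same order? For the geometry's own level I note a reaction energy of 8.5 kcal/mol between the separate, relaxed molecules of the two sides, in electronic energy at B3LYP-D3(BJ)/def2-SVP in the gas phase. Next stands a reaction energy of 2.2 kcal/mol between the separate, relaxed molecules of the two sides, in electronic energy at B3LYP/def2-SVP//B3LYP-D3(BJ)/def2-SVP in the gas phase. The name with two basis sets brings a reaction energy of 9.3 kcal/mol between the separate, relaxed molecules of the two sides, in electronic energy at M06-2X/6-311+G(d,p)//B3LYP-D3(BJ)/def2-SVP in the gas phase, and then a reaction energy of 14.9 kcal/mol between the separate, relaxed molecules of the two sides, in electronic energy at M06-2X/6-31G(d)//B3LYP-D3(BJ)/def2-SVP in the gas phase. I close on a reaction energy of 5.5 kcal/mol between the separate, relaxed molecules of the two sides, in electronic energy at ωB97X-D/def2-TZVP//B3LYP-D3(BJ)/def2-SVP in the gas phase.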